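`C[C:8]1(C)[CH2:1][N:6](c2ccc(C#N)cc2)[C:4]1=O`

Two methyl groups sit on C8 and a para-cyanophenyl group sits on N6 in the reaction as drawn, `C[C:8]1(C)[CH2:1][N:6](c2ccc(C#N)cc2)[C:4]1=O>>C[C:8](C)=[CH2:1].N#Cc1ccc([N:6]=[C:4]=O)cc1`. The step drawn here, read from left to right, is a [2+2] cycloreversion of a beta-lactam to an alkene and an isocyanate. The reactant `C[C:8]1(C)[CH2:1][N:6](c2ccc(C#N)cc2)[C:4]1=O` contains a four-membered ring of C8, C1, N6 and C4. C8 is a quaternary carbon: besides its two methyl groups, it is bonded to the methylene carbon C1 and to the carbonyl carbon C4. C1 carries two hydrogens and links C8 to N6. N6 is an amide nitrogen whose three bonds go to C1, C4 and the aryl ring, on which the cyano group stands para to nitrogen. C4 carries the carbonyl oxygen and links N6 to C8. Two opposite ring bonds break in this step, C8-C4 and C1-N6, and the four-membered ring is lost. C8-C1 rises to a double bond in the alkene `[CH2:1]=[C:8](C)C`, where C8 bears the two methyl groups and C1 is a methylene end. N6-C4 rises to a double bond in the isocyanate `N#Cc1ccc([N:6]=[C:4]=O)cc1`, where C4 has two double bonds, one to N6 and one to oxygen, and N6 bears the aryl group as its one other substituent. In the steps of this class one molecule passes through the saddle point; either barrier is a height above the reactant at its lowest located minimum; energies, harmonic frequencies and geometries are from B3LYP-D3(BJ)/def2-SVP, gas phase. At absolute zero the vibrations still hold energy, the zero-point energy; its change up to the saddle point corrects the electronic barrier. This step shows 56.9 kcal/mol as electronic barrier and 53.8 kcal/mol with zero-point energy, hence a correction of -3.1 kcal/mol. Four in five corrections among 46 counted steps of this class fall between -3.5 kcal/mol and -2.5 kcal/mol; the median is -3.3 kcal/mol; the step told here lies inside that range. Taking 3.3 kcal/mol off the electronic barrier of each of these steps gave the one with zero-point energy to within 0.8 kcal/mol in at least four cases in five: the margin to keep. Here: 53.6 kcal/mol with the median correction, 53.8 kcal/mol by the calculation: 0.2 kcal/mol apart, inside the margin.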